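In the ring opening `CC(C)(C)O[C@@:6]1(C)[CH2:2][CH:8]=[N:9]1>>CC(C)(C)O/[C:6](C)=[N:9]/[CH:8]=[CH2:2]`, one bond has to break, C2-C6, and no bond has to form between atoms that were apart. The remaining ring bonds stay in place and change their drawn order: C2-C8 rises to a double bond, N9-C6 rises to a double bond, and C8-N9 drops to a single bond. The starting molecule `CC(C)(C)O[C@@:6]1(C)[CH2:2][CH:8]=[N:9]1` is a four-membered ring with one nitrogen atom, and the second member of this pair, `C[C@@:6]1(c2ccncc2)[CH2:2][CH:8]=[N:9]1`, has the same ring. The one change is the group on C6: tert-butoxy in one member, 4-pyridyl in the other, and C6 carries a methyl group in both. This group stands directly on a reacting atom: C6 loses its bond to C2, and N9-C6 gains double-bond character. What does the exchange do to the barrier of the step? How long is C2-C6 at each transition state? What charge sits on C6, the carbon that bears the group, and what charge on C2, the carbon it parts from? Where does each step end, and does the distance at the transition state go along with the barrier?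

What follows is electronic energy at ωB97M-V/def2-TZVP on geometries from B3LYP-D3(BJ)/def2-SVP in the gas phase wherever nothing else is named, with each barrier counted from the reactant at its lowest located minimum. In the calculation, from the 4-pyridyl member to the tert-butoxy member the barrier in electronic energy above the reactant at its lowest located minimum at ωB97M-V/def2-TZVP//B3LYP-D3(BJ)/def2-SVP in the gas phase goes down by 13.2 kcal/mol, from 36.7 kcal/mol to 23.5 kcal/mol. For the same pair of molecules, the barrier in electronic energy above the reactant at its lowest located minimum at B3LYP-D3(BJ)/def2-SVP in the gas phase for the tert-butoxy member, 20.3 kcal/mol, is lower than that for the 4-pyridyl member, 31.6 kcal/mol.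

The transition states come next, and their description needs a convention. Charges are IAO charges and bond orders are Wiberg bond orders in the IAO basis, at B3LYP-D3(BJ)/def2-SVP. Along the path, the transition state is central in both members. The varied group stands on one atom of the breaking bond, and C2-C6 is the bond to measure. In the optimised structures, C2-C6 at the transition state of the 4-pyridyl member, 2.17 Å, is longer than that bond at the transition state of the tert-butoxy member, 2.09 Å. The atom that carries the group is the next one to read. The charge on C6 at the transition state of the 4-pyridyl member, 0.19 e, is more negative than that at the transition state of the tert-butoxy member, 0.37 e. Across the breaking bond, the charge on C2 at the transition state of the 4-pyridyl member, -0.36 e, is more positive than that at the transition state of the tert-butoxy member, -0.41 e.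

Each step ends in an open chain, `[CH2:2]=[CH:8]/[N:9]=[C:6](\C)OC(C)(C)C` from the tert-butoxy member and `[CH2:2]=[CH:8]/[N:9]=[C:6](\C)c1ccncc1` from the 4-pyridyl member, with C2 and C8 now a vinyl group on N9. For these two ends of the path, the reaction energy in electronic energy between the separate, relaxed molecules of the two sides at ωB97M-V/def2-TZVP//B3LYP-D3(BJ)/def2-SVP in the gas phase for the tert-butoxy member, -17.0 kcal/mol, is lower than that for the 4-pyridyl member, -4.7 kcal/mol. Which C2-C6 distance at the transition state goes with which barrier in this pair? In this pair the lower barrier in electronic energy above the reactant at its lowest located minimum at ωB97M-V/def2-TZVP//B3LYP-D3(BJ)/def2-SVP in the gas phase goes with the shorter C2-C6 distance at the transition state.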